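A: The forecaster saw only the drawn step, `N/[N:9]=[N:8]/[C:2](N)(N)[CH2:6][CH3:7]>>N[NH:9][N:8]=[C:2](N)N.[CH2:7]=[CH2:6]`, the list of bonds that change, and the method. It saw no number of the calculation.

B: What do the structures alone say?

A: In `[CH3:7][CH2:6][C:2](N)(N)/[N:8]=[N:9]/N` an ethyl group sits on C2, which also carries two amino groups and the nitrogen N8. The hydrogen H7 on C7 moves to N9. N9-H7 forms, C7-H7 breaks and C2-C6 breaks. Ethylene, `C=C`, leaves, and `NNN=C(N)N` remains. The reacting atoms make a ring of six.

B: How did the forecaster get from there to a barrier?

A: The forecaster reasoned that the two amino groups on C2 would stabilize the developing double bond to N8. It thought that nitrogen should take up a hydrogen more readily than carbon. The forecaster judged the carbon-carbon cleavage to be the costly part, since the ethyl fragment would offer no special stabilization. It expected these effects to bring the barrier under that of a plain hydrocarbon case.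

B: And the look of the transition state?

A: The forecaster pictured all three bond changes in one pericyclic motion, so it expected a transition state midway along the path. It expected a stretched C2-C6 and a lengthened C7-H7.

B: Then the geometry. Where do the three bonds stand at the saddle point?

A: The calculation gives N9-H7 at 1.41 Å and C7-H7 at 1.29 Å and C2-C6 at 2.47 Å at the transition state. For reference it gives a C2-C6 distance of 1.55 Å at the reactant end of the path and a C7-H7 distance of 1.10 Å.

B: Distances are one measure. What about bond orders?

A: A convention is needed here: by bond order is meant the Wiberg bond order in the IAO basis, by charge the IAO charge, at B3LYP-D3(BJ)/def2-SVP. By that measure, C2-C6 has covered 77% of the way to its product bond order at the transition state, while C7-H7 has covered 45% of the way to its product bond order. For the new bond to nitrogen, N9-H7 has covered 42% of the way to its product bond order.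

B: Which atoms move in the imaginary mode?

A: The calculation gives a single imaginary frequency of 1039i cm-1. In it, of the stretching of the three forming and breaking bonds in the imaginary mode, N9-H7 makes up 55%, and of the stretching of the three forming and breaking bonds in the imaginary mode, C2-C6 makes up 1%.

B: Is there any stop along the way?

A: According to the calculation, the path runs in one stage.

B: Now the energy. On what footing?

A: Throughout, energies are given in electronic energy at ωB97M-V/def2-TZVP//B3LYP-D3(BJ)/def2-SVP in the gas phase, unless something else is named, and a barrier is counted from the minimum at the reactant end of the path. The calculation gives a barrier of 62.2 kcal/mol in electronic energy above the minimum at the reactant end of the path at ωB97M-V/def2-TZVP//B3LYP-D3(BJ)/def2-SVP in the gas phase. It also gives a reaction energy of 26.6 kcal/mol in electronic energy between the minima at the two ends of the path at ωB97M-V/def2-TZVP//B3LYP-D3(BJ)/def2-SVP in the gas phase.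

B: Item by item, then. The barrier?

A: On the barrier: the blind forecast of 38.0 kcal/mol for the barrier in electronic energy above the minimum at the reactant end of the path at ωB97M-V/def2-TZVP//B3LYP-D3(BJ)/def2-SVP in the gas phase came out 24.2 kcal/mol too low.

B: The position of the transition state?

A: On the position: the blind forecast that the transition state would be central holds: the transition state is central.

B: The two lengths?

A: On the bond to hydrogen: the blind forecast of 1.38 Å for C7-H7 at the transition state came out 0.09 Å too long, which counts as a hit. On the carbon-carbon bond: the forecast of 2.15 Å for C2-C6 came out 0.32 Å too short.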